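The bonds to make and break can be read off `FC(F)[C:8]1=[CH:5][C@@H:6](c2ccccc2)[N:3]=[N:9][CH2:7]1>>FC(F)[C:8](/[CH:5]=[CH:6]\c1ccccc1)=[CH2:7].[N:3]#[N:9]`: C6-N3 and C7-N9 break, and no new bond joins two atoms that start apart. The starting material is a neutral six-membered ring holding two neighbouring nitrogens joined by a double bond, with one carbon-carbon double bond across the ring from them. N3 is attached to C6, a ring carbon carrying a phenyl group and one hydrogen, and this carbon is the one stereocentre in the molecule. N9 is attached to C7, a ring methylene carbon. C7 is joined to C8, which carries a difluoromethyl group and is double-bonded to C5, a ring carbon with one hydrogen, and C5 closes the ring by its link to C6. With both carbon-nitrogen bonds cut, N3 and N9 leave as a molecule of dinitrogen, with a triple bond between them. The carbons stay behind as an open-chain diene. In it C5-C8 drops to a single bond, C6-C5 rises to a double bond and C8-C7 rises to a double bond. C7 is now a methylene end, and C6 now bears its phenyl group on a double bond drawn in the (Z) form, with C8 on the same side.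

This reaction's class has a card (the numbers of one class's reactions, counted together), which rests on 48 reactions of our own computing; each is, as drawn, a retro-Diels-Alder loss of dinitrogen from a 3,6-dihydropyridazine to a diene; without exception they start from a 3,6-dihydropyridazine with groups beside nitrogen and on the double bond; the card takes, of each reaction, the path that forms the new stereogenic double bond in the (Z) form. At ωB97M-V/def2-TZVP//B3LYP-D3(BJ)/def2-SVP in the gas phase, all energies are electronic; a barrier counts from the minimum at the reactant end of the path. The barriers on the card centre on a median of 14.0 kcal/mol and, for eight of ten, stay between 11.0 kcal/mol and 16.7 kcal/mol. Estimating each member by the median of all the others gives a mean absolute error of 2.1 kcal/mol, and 40% of the members come out within two kcal/mol. The estimate for this reaction is 14.0 kcal/mol: the median of the members beside it. This reaction's own calculation finds a barrier of 13.6 kcal/mol. This barrier lies inside the span in which eight of ten of the card's barriers lie. The estimate is 0.4 kcal/mol too high; this miss is smaller than the card's mean error, 2.1 kcal/mol. The card tells the two breaking bonds by their length: in each of its reactions the shorter one and the longer one; at the saddle point, the shorter breaking bond (C7-N9 here): between 1.71 Å and 1.84 Å in eight of ten of the card's reactions, 1.80 Å by the card's estimate, 1.71 Å in the calculation; the longer breaking bond (C6-N3 here): between 1.85 Å and 1.97 Å in eight of ten of the card's reactions, 1.88 Å by the card's estimate, 1.98 Å in the calculation.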